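What sits on the reacting atoms in `O=c1o[cH:6][cH:8][cH:2][cH:3]1.C[C:1](Br)=[CH2:7]>>C[C@@:1]1(Br)[C@H:6]2OC(=O)[C@H:3]([CH:2]=[CH:8]2)[CH2:7]1`?

The step drawn here, read from left to right, is a Diels-Alder reaction of a 2-pyrone with an alkene.

The pyrone `O=c1[cH:3][cH:2][cH:8][cH:6]o1` is a six-membered ring of five carbons and one oxygen, with a carbonyl group on one of the carbons. C6 carries a hydrogen and is bonded to the ring oxygen. C3 carries a hydrogen and is bonded to the carbonyl carbon. In the alkene `[CH2:7]=[C:1](C)Br`, C1 carries bromine and a methyl group, and C7 is a methylene end.

What changes between the two sides? Two bonds are new in the product `C[C@:1]1(Br)[CH2:7][C@H:3]2[CH:2]=[CH:8][C@@H:6]1OC2=O`, and no bond of either reactant is gone. C3-C7 forms, joining the methylene end to the carbon beside the carbonyl carbon. C6-C1 forms, joining the carbon beside the ring oxygen to the carbon with the bromine. C7-C1 drops to a single bond. C3-C2 and C8-C6 each drop to a single bond, and C2-C8 rises to a double bond.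

How is the product built? C6 and C3 are joined by three bridges of two atoms each: the ring oxygen with the carbonyl carbon, C8 with C2, and C1 with C7.

One set of geometries, optimised at B3LYP-D3(BJ)/def2-SVP, serves both levels; each reaction energy is taken between the separate, relaxed molecules of the two sides; the energies are electronic, in the gas phase.

From B3LYP-D3(BJ)/def2-SVP to ωB97M-V/def2-TZVP this step's reaction energy goes from -25.6 kcal/mol to -30.3 kcal/mol; that is a shift of -4.7 kcal/mol.

Among the 317 steps counted for this class, the median shift is -5.2 kcal/mol, with eight of ten between -6.4 kcal/mol and -4.2 kcal/mol; this step is among those counted and lies inside that span.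

As to a further step of the class, take 5.2 kcal/mol off the value at B3LYP-D3(BJ)/def2-SVP, and the result estimates its reaction energy at ωB97M-V/def2-TZVP, allowing 1.2 kcal/mol, as far as that span reaches from the median; such a margin covers the move from one level to the other and says nothing of the error left at the second.

For this step the rule yields -25.6 kcal/mol less 5.2 kcal/mol, that is -30.8 kcal/mol; the calculation at ωB97M-V/def2-TZVP has -30.3 kcal/mol, 0.5 kcal/mol away, inside the margin.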